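`Cl[C:8]#[N+:5][O-:7].C[C:3]1=[CH:1]CCC1=O`

Look at the ring of five atoms in which everything happens here: C8, N5 and O7 from one partner, C1 and C3 from the other. The three-atom partner is `Cl[C:8]#[N+:5][O-:7]`, a linear chain in which C8 carries a chlorine, N5 bears the formal positive charge and O7 the formal negative one. The two-atom partner is `C[C:3]1=[CH:1]CCC1=O`, a five-membered carbocycle with a ketone. Its ring double bond runs from C1, which carries a hydrogen, to C3, which carries the methyl group and is bonded to the carbonyl carbon.

What has to happen so that you arrive at `C[C@:3]12C(=O)CC[C@H:1]1[C:8](Cl)=[N:5][O:7]2`? Two bonds form. C8-C1 forms, and O7-C3 forms, so a second five-membered ring is fused onto the carbocycle. Inside the reacting ring the drawn structures change as well. C8-N5 drops to a double bond. C1-C3 drops to a single bond. The methyl group, the ketone and the chlorine stay where they were.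

That leaves you with three questions. Where along the path does the transition state lie? How high is it? And do the two new bonds close together, or one after the other?

You need two conventions to read what comes next. On bonding, by bond order is meant the Wiberg bond order in the IAO basis, by charge the IAO charge. On energies, the level is B3LYP-D3(BJ)/def2-SVP in the gas phase and the energies are given in electronic energy, unless something else is named; a barrier is counted from the complex of the two partners.

Now walk along the path from the reactant end, and keep your eyes on the two gaps that must close, the one from C8 to C1 and the one from O7 to C3. Where is the top? The transition state comes at 23% of the stretch of the path in which the bonds change. Stop there and look at both gaps: 23% into the stretch of the path in which the bonds change, the electronic energy at B3LYP-D3(BJ)/def2-SVP in the gas phase stands at 9.2 kcal/mol above the complex of the two partners; C8-C1 is 2.24 Å long (bond order 0.26), O7-C3 is 2.52 Å long (0.14). So how high is the climb? On the path itself the calculation gives a 9.2 kcal/mol barrier in electronic energy above the complex of the two partners at B3LYP-D3(BJ)/def2-SVP in the gas phase. A second treatment of the same geometries yields a 12.6 kcal/mol barrier in electronic energy above the complex of the two partners at ωB97M-V/def2-TZVP//B3LYP-D3(BJ)/def2-SVP in the gas phase.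

Is there a resting place somewhere beyond the top, an intermediate in which only one of the new bonds exists? In the computed profile, the path has a single stage.

Go on, then, to the product end of the stretch. Look again at the same two distances and their bond orders, and at the energy that goes with them: 100% into the stretch of the path in which the bonds change, the electronic energy at B3LYP-D3(BJ)/def2-SVP in the gas phase stands at 38.0 kcal/mol below the complex of the two partners; C8-C1 is 1.53 Å long (bond order 0.97), O7-C3 is 1.61 Å long (0.81).

One question is still open, the one about sequence. You can follow each new bond by itself and ask where it reaches its midpoint. For the carbon-carbon bond, C8-C1 is half changed at 38% of the stretch of the path in which the bonds change. For the carbon-oxygen bond, O7-C3 is half changed at 59% of that stretch. And the order of the two: along the path O7-C3 lags behind C8-C1.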